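Question: which bonds change in the step `CC[C@@:4]1(C=O)[CH2:9][C:1](=O)[O:2]1>>CC[C:4](C=O)=[CH2:9].O=[C:1]=[O:2]`, and how does that step stand within its class?

C4 of the reactant `CC[C@@:4]1(C=O)[CH2:9][C:1](=O)[O:2]1` carries an ethyl group and a formyl group, and C9 next to it is a methylene carbon with two hydrogens. C1, the other neighbour of C9, is the carbonyl carbon of the ester group, and O2 is the ester oxygen that links C1 to C4. As drawn, from left to right, this step is a loss of carbon dioxide from a beta-lactone ([2+2] cycloreversion to an alkene). The ring of the reactant has four atoms. Two bonds break: C9-C1 and C4-O2. C9-C4 rises to a double bond, and O2-C1 rises to a double bond. The alkene `[CH2:9]=[C:4](C=O)CC` is an aldehyde with C9 as a terminal methylene on C4. C4 is drawn as a stereocentre in the reactant and is none in this product. The other product, `O=[C:1]=[O:2]`, is carbon dioxide, built from C1, O2 and the carbonyl oxygen of the ester group.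

The comparison is of electronic energies in the gas phase; reaction energies are differences between the separate, relaxed molecules of the two sides; the geometries come from B3LYP-D3(BJ)/def2-SVP and stay the same at both levels. This step's reaction energy is -13.7 kcal/mol at M06-2X/def2-TZVP and -11.8 kcal/mol at ωB97M-V/def2-TZVP: the reaction energy shifts by +1.9 kcal/mol. Within the class, over 172 counted steps, the shift has a median of +1.9 kcal/mol, eight of ten from +1.2 kcal/mol to +2.3 kcal/mol; among those counted, this step lies inside that span. With a further step of this class in hand, its reaction energy at M06-2X/def2-TZVP plus 1.9 kcal/mol stands for the one at ωB97M-V/def2-TZVP, with a margin of 0.7 kcal/mol, that span's farthest reach from its median; what the margin covers is the shift's spread among the counted steps, not the error of either level. Worked on this step, -13.7 kcal/mol plus 1.9 kcal/mol makes -11.8 kcal/mol: the value at ωB97M-V/def2-TZVP, to the tenth.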